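`CCS[C@H]1C[C@@H:6]2[CH:3]=[N:4][C@@:8]1(C)[N:7]=[N:9]2`

C8 bears a methyl group, and its ring neighbour is the carbon with the ethylthio group. C6 bears one hydrogen, and its ring neighbour is a methylene carbon, which links directly to that same sulfur-bearing carbon. The reaction as drawn is `CCS[C@H]1C[C@@H:6]2[CH:3]=[N:4][C@@:8]1(C)[N:7]=[N:9]2>>CCS[C@H]1C[CH:6]=[CH:3][N:4]=[C:8]1C.[N:9]#[N:7]`.

Read the reactant as a bicycle: C6 and C8 are the bridgeheads, and three two-atom bridges join them. One bridge is the methylene carbon plus the ethylthio carbon. The second is C3 and N4, a carbon-nitrogen double bond with C3 attached to C6 and N4 attached to C8. The third is N7 and N9, a nitrogen-nitrogen double bond with N7 on C8 and N9 on C6. On the right of the arrow the nitrogen bridge has left as dinitrogen, `N#N`, and what stays is `CCS[C@H]1CC=CN=C1C`, a single six-membered ring.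

Now the bookkeeping. Two bonds break, C8-N7 and N9-C6, and no new pair of atoms gets joined. Everything else is a change of bond order. N7-N9 goes from double to triple in the departing dinitrogen. Walking around the ring that stays, C8-N4 rises to a double bond, C3-N4 drops to a single bond, and C6-C3 rises to a double bond. The product ring therefore has the chain C6, C3, N4, C8 with double bonds at both ends and a single bond in the middle.

No hydrogen changes its atom: C3 and C6 each keep their one hydrogen. The sulfur is part of no changing bond, and the ethylthio group stays on its carbon, one atom away from C8. That carbon remains a stereocentre, whereas C6 and C8 stop being stereocentres.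

The question now is how high the barrier to this loss of dinitrogen is.

Energies are electronic, at B3LYP-D3(BJ)/def2-SVP; the barrier is counted from the minimum at the reactant end of the path; each number in a solvent rests on single points at the gas-phase geometries and is set against the gas phase; 0.5 kcal/mol or less counts as about the same.

The calculation gives this extrusion a barrier of 6.7 kcal/mol in the gas phase.

The conductor-like model raises the barrier by 1.9 kcal/mol in acetonitrile and raises it by 1.1 kcal/mol in toluene.

SMD raises the barrier by 2.3 kcal/mol in acetonitrile and raises it by 1.1 kcal/mol in toluene.

For each solvent the two continuum models, the conductor-like one and SMD, give barriers within 0.5 kcal/mol of each other.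

By charge is meant the IAO charge.

The labelled atoms as drawn are the bridgeheads C6 and C8, C3 and N4 of the carbon-nitrogen bridge, and N7 and N9 of the nitrogen bridge; at them C8-N7 and N9-C6 break, C8-N4 and C6-C3 rise to double bonds, N7-N9 becomes a triple bond, and C3-N4 drops to a single bond.

The labelled atoms bear about as much charge, whatever its sign, at the transition state as at the reactant end of the path.

Of every 100 steps computed alike whose labelled atoms bear about as much charge, signs aside, at the transition state, acetonitrile in the conductor-like model lowers the barrier in 48, leaves it about the same in 35 and raises it in 17: this step is one of the 17 with the higher barrier; in SMD acetonitrile raises this step's barrier.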